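How far does the barrier of this step move between two kinds of calculation, and what do I allow for on a next step of its class?

Let us begin with the groups at the reacting atoms, as drawn: `COC(=O)Cc1ccc[n:7]c1.C[C:1](=[O:6])[O:3][OH:5]>>COC(=O)Cc1ccc[n+:7]([O-:5])c1.C[C:1]([OH:6])=[O:3]`. The step drawn here, read from left to right, is an oxidation of a pyridine at nitrogen to its N-oxide by a peracid.

N7 is the nitrogen of a six-membered ring. It bears no substituent, and a ring carbon with one hydrogen stands on each side of it. The side chain, a methylene group joined to a methyl ester, stands on the ring carbon one further along from one of those two neighbours. In the peracid, C1 carries a methyl group, a double bond to O6 and a single bond to O3. O3 is joined to O5, and O5 bears H5, the one hydrogen on oxygen in that molecule.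

Now the changes between these atoms. Two bonds form: N7-O5 and H5-O6. Two bonds break: O5-O3 and O5-H5. C1-O6 drops to a single bond, and O3-C1 rises to a double bond. In the ring product, N7 carries a formal positive charge and O5 a formal negative charge. The second product is acetic acid, with O3 as its carbonyl oxygen and O6 as its hydroxyl oxygen.

On geometries from B3LYP-D3(BJ)/def2-SVP throughout: electronic energies in the gas phase, with barriers from the separated molecules. This step's barrier is 10.7 kcal/mol at B3LYP-D3(BJ)/def2-SVP and 13.9 kcal/mol at B3LYP-D3(BJ)/def2-TZVP: it moves by +3.2 kcal/mol. Computed alike, 58 steps of its class show a median move of +1.5 kcal/mol; the middle eight tenths reach from +1.1 kcal/mol to +3.0 kcal/mol: this step lies over the upper end of that span. The B3LYP-D3(BJ)/def2-TZVP barrier of a next step computed alike is estimated from its B3LYP-D3(BJ)/def2-SVP barrier by adding the class's median, and 1.5 kcal/mol is the allowance: in eight of ten cases or more a counted step stayed within the allowance. The bare distance between this step's two barriers is 3.2 kcal/mol; the sum with the median, 12.2 kcal/mol, is 1.7 kcal/mol off, outside the allowance. This step is one of the 58 steps counted.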